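`CS(=O)(=O)[C:6]([CH:7]=[CH2:9])=[CH2:4].CCC[CH:3]=[O:2]`

A methylsulfonyl group sits on C6 of the diene, next to the methylene end C4 and to C7, whose neighbour C9 is the other end of the diene; the aldehyde carries a propyl group on its carbonyl carbon C3, which is double-bonded to O2. The reaction as drawn is `CS(=O)(=O)[C:6]([CH:7]=[CH2:9])=[CH2:4].CCC[CH:3]=[O:2]>>CCC[C@@H:3]1[CH2:4][C:6](S(C)(=O)=O)=[CH:7][CH2:9][O:2]1`. Across the step, C4-C3 and C9-O2 form as new bonds, C6-C7 rises to a double bond, and C4-C6, C7-C9 and C3-O2 each drop to a single bond. The product is a six-membered ring holding one oxygen, with the sulfonyl group on a carbon of its double bond. As drawn, from left to right, this step is a hetero-Diels-Alder reaction of a diene with a heterodienophile.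

The forecaster reasoned that the sulfonyl group drained electron density from the diene and made it a poor nucleophilic partner. The forecaster judged the aldehyde carbonyl to be electron-poor too, with no Lewis acid and no solvent to stabilize a polarized transition state. Such a pairing should not make for an easy addition. For the reaction energy, the forecaster argued that two pi bonds would be traded for two new single bonds, one of them a strong carbon-oxygen bond. The forecaster concluded that the balance would be downhill and that it would be less so than in an all-carbon cycloaddition because the carbonyl pi bond was strong.

The barrier of this one saddle point can be quoted in several ways. Energies are given in electronic energy at ωB97M-V/def2-TZVP//B3LYP-D3(BJ)/def2-SVP in the gas phase and a barrier is counted from the separated molecules, unless something else is named. This step's numbers are for its exo transition state, which lies above the endo one. The calculation finds a barrier that comes to 26.6 kcal/mol in electronic energy above the separated molecules at ωB97M-V/def2-TZVP//B3LYP-D3(BJ)/def2-SVP in the gas phase. The blind forecast of 27.0 kcal/mol for the barrier in electronic energy above the separated molecules at ωB97M-V/def2-TZVP//B3LYP-D3(BJ)/def2-SVP in the gas phase turned out 0.4 kcal/mol too high, which counts as a hit.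

Zero-point energy is the vibrational energy that a molecule retains in its lowest vibrational state. With it, the step shows a barrier that comes to 28.5 kcal/mol in electronic energy with zero-point energy above the separated molecules at ωB97M-V/def2-TZVP//B3LYP-D3(BJ)/def2-SVP in the gas phase. Enthalpy comes next, with a barrier that comes to 27.7 kcal/mol in enthalpy above the separated molecules at ωB97M-V/def2-TZVP//B3LYP-D3(BJ)/def2-SVP in the gas phase. Free energy brings a barrier that comes to 41.3 kcal/mol in free energy (harmonic, 1 atm) above the separated molecules at ωB97M-V/def2-TZVP//B3LYP-D3(BJ)/def2-SVP in the gas phase. The other standard state gives a barrier that comes to 39.4 kcal/mol in free energy (harmonic, 1 M) above the separated molecules at ωB97M-V/def2-TZVP//B3LYP-D3(BJ)/def2-SVP in the gas phase. The treatment of the low modes then leads to a barrier that comes to 42.3 kcal/mol in free energy (low modes after Grimme, 1 atm) above the separated molecules at ωB97M-V/def2-TZVP//B3LYP-D3(BJ)/def2-SVP in the gas phase. That treatment at the other standard state yields a barrier that comes to 40.4 kcal/mol in free energy (low modes after Grimme, 1 M) above the separated molecules at ωB97M-V/def2-TZVP//B3LYP-D3(BJ)/def2-SVP in the gas phase.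

The level of theory is the next variable. Keeping the structures of the saddle point and of the minima on both sides as B3LYP-D3(BJ)/def2-SVP gave them, the barrier in electronic energy above the separated molecules in the gas phase is 21.6 kcal/mol at B3LYP-D3(BJ)/def2-SVP, 20.1 kcal/mol at B3LYP-D3(BJ)/6-31G(d), 26.3 kcal/mol at ωB97X-D/6-311+G(d,p), 25.5 kcal/mol at ωB97X-D/def2-SVP and 26.6 kcal/mol at ωB97M-V/def2-TZVP. Each can be set against the level of the geometry. In electronic energy in the gas phase, the change from B3LYP-D3(BJ)/def2-SVP to B3LYP-D3(BJ)/6-31G(d)//B3LYP-D3(BJ)/def2-SVP lowers the barrier, counted from the separated molecules, by 1.5 kcal/mol. In the same comparison, in electronic energy in the gas phase, the change from B3LYP-D3(BJ)/def2-SVP to ωB97X-D/def2-SVP//B3LYP-D3(BJ)/def2-SVP raises the barrier, counted from the separated molecules, by 3.9 kcal/mol, and in electronic energy in the gas phase, the change from B3LYP-D3(BJ)/def2-SVP to ωB97X-D/6-311+G(d,p)//B3LYP-D3(BJ)/def2-SVP raises the barrier, counted from the separated molecules, by 4.7 kcal/mol.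

Solvent comes last. For acetonitrile, at B3LYP-D3(BJ)/def2-SVP, in electronic energy, a conductor-like polarizable continuum model of acetonitrile in place of the gas phase moves the barrier, counted from the separated molecules, by 0.8 kcal/mol: the two values count as about the same, and at B3LYP-D3(BJ)/def2-SVP, in electronic energy, the SMD (solvation model based on density) continuum model of acetonitrile in place of the gas phase moves the barrier, counted from the separated molecules, by 0.1 kcal/mol: the two values count as about the same. For toluene, at B3LYP-D3(BJ)/def2-SVP, in electronic energy, a conductor-like polarizable continuum model of toluene in place of the gas phase moves the barrier, counted from the separated molecules, by 0.4 kcal/mol: the two values count as about the same, and at B3LYP-D3(BJ)/def2-SVP, in electronic energy, the SMD (solvation model based on density) continuum model of toluene in place of the gas phase moves the barrier, counted from the separated molecules, by 0.1 kcal/mol: the two values count as about the same.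

The path ends in a reaction energy of -26.2 kcal/mol in electronic energy between the minima at the two ends of the path at ωB97M-V/def2-TZVP//B3LYP-D3(BJ)/def2-SVP in the gas phase. The geometry's own functional gives a reaction energy of -23.0 kcal/mol in electronic energy between the minima at the two ends of the path at B3LYP-D3(BJ)/def2-SVP in the gas phase. Separate molecules show a reaction energy of -30.6 kcal/mol in electronic energy between the separate, relaxed molecules of the two sides at ωB97M-V/def2-TZVP//B3LYP-D3(BJ)/def2-SVP in the gas phase. The blind forecast of -26.0 kcal/mol for the reaction energy in electronic energy between the separate, relaxed molecules of the two sides at ωB97M-V/def2-TZVP//B3LYP-D3(BJ)/def2-SVP in the gas phase turned out 4.6 kcal/mol too high.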